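Both paths start from the same two molecules, `C[N-:8][N+:1]#[C:3]c1ccc(F)cc1` and `COC[C:9]#[CH:6]`. N8 bears a methyl group and a formal negative charge, N1 bears a formal positive charge and a triple bond to C3, and C3 carries the fluorophenyl ring. The partner has a triple bond between C6 and C9: C6 bears a hydrogen, C9 the methoxymethyl group. N8 and C3 are the two ends of the chain through N1, and each path joins these ends to the two carbons of the triple bond, closing a five-membered ring that also holds N1.

The paths part over which end meets which carbon. In the substituted carbon at nitrogen path, `C[N-:8][N+:1]#[C:3]c1ccc(F)cc1.COC[C:9]#[CH:6]>>COC[c:9]1[n:8](C)[n:1][c:3](-c2ccc(F)cc2)[cH:6]1`, C3-C6 and N8-C9 form, and the product is `COC[c:9]1[cH:6][c:3](-c2ccc(F)cc2)[n:1][n:8]1C`, with C9 bonded to N8. In the substituted carbon at carbon path, `C[N-:8][N+:1]#[C:3]c1ccc(F)cc1.COC[C:9]#[CH:6]>>COC[c:9]1[c:3](-c2ccc(F)cc2)[n:1][n:8](C)[cH:6]1`, C3-C9 and N8-C6 form, and the product is `COC[c:9]1[cH:6][n:8](C)[n:1][c:3]1-c1ccc(F)cc1`, with C9 bonded to C3. On both paths the drawn triple bonds between C3 and N1 and between C6 and C9 end up as ring bonds. How far have the new bonds come at each transition state? How high does each transition state lie? And in what do the two transition states differ?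

At the transition state of either path, the reacting atoms form a ring of five atoms. By bond order is meant the Wiberg bond order in the IAO basis, by charge the IAO charge, at B3LYP-D3(BJ)/def2-SVP. For the pair C3-C6 and N8-C9, on average the two forming bonds stand at 15% of their change in bond order at the transition state of the substituted carbon at nitrogen path. For the pair C3-C9 and N8-C6, on average the two forming bonds stand at 15% of their change in bond order at the transition state of the substituted carbon at carbon path.

Now the heights of these two structures. Barriers are counted from the separated molecules; unless something else is named they are given in electronic energy, in the gas phase, at ωB97M-V/def2-TZVP//B3LYP-D3(BJ)/def2-SVP. In the calculation, the barrier in electronic energy above the separated molecules at ωB97M-V/def2-TZVP//B3LYP-D3(BJ)/def2-SVP in the gas phase on the substituted carbon at nitrogen path, 5.3 kcal/mol, and that on the substituted carbon at carbon path, 6.1 kcal/mol, are about the same. As a gap, the barrier in electronic energy above the separated molecules at ωB97M-V/def2-TZVP//B3LYP-D3(BJ)/def2-SVP in the gas phase of the substituted carbon at carbon path and that of the substituted carbon at nitrogen path lie 0.8 kcal/mol apart, which counts as about the same. The substituted carbon at nitrogen path and the substituted carbon at carbon path lie too close to name a winner. The two products differ as well: the reaction energy in electronic energy between the separate, relaxed molecules of the two sides at ωB97M-V/def2-TZVP//B3LYP-D3(BJ)/def2-SVP in the gas phase on the substituted carbon at nitrogen path, -116.9 kcal/mol, is lower than that on the substituted carbon at carbon path, -115.8 kcal/mol.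

What then sets the transition states apart? As for their place on the path, the transition state is early in both paths. Do the two new bonds of a path keep pace with each other? The synchronicity at the transition state of the substituted carbon at carbon path, 0.96, is larger than that at the transition state of the substituted carbon at nitrogen path, 0.88. For the second of these structures, at the transition state of the substituted carbon at carbon path, N8-C6 and C3-C9 are about equally far along.

C3 and N8 each take a new bond on both paths, and their charges can be set side by side. What does C3 carry? The charge on C3 at the transition state of the substituted carbon at carbon path, -0.02 e, is more negative than that at the transition state of the substituted carbon at nitrogen path, 0.01 e. And N8? The charge on N8 at the transition state of the substituted carbon at carbon path, -0.19 e, is more positive than that at the transition state of the substituted carbon at nitrogen path, -0.22 e. The two carbons of the triple bond come next. The substituted carbon at nitrogen path shows a charge of -0.25 e on C6 at the transition state of the substituted carbon at nitrogen path beside a charge of -0.04 e on C9. The substituted carbon at carbon path shows a charge of -0.22 e on C6 at the transition state of the substituted carbon at carbon path beside a charge of -0.08 e on C9.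

A final comparison concerns the energies from the geometry optimisation, where the barrier in electronic energy above the separated molecules at B3LYP-D3(BJ)/def2-SVP in the gas phase on the substituted carbon at nitrogen path, 1.8 kcal/mol, and that on the substituted carbon at carbon path, 2.7 kcal/mol, are about the same.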